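Let us start at the board with what is drawn: `C/[N+:6]([O-:5])=[CH:2]/c1ccccc1F.C1CC1[C:1]#[CH:9]>>C[N:6]1[O:5][C:1](C2CC2)=[CH:9][C@@H:2]1c1ccccc1F`. On the left, N6 carries a methyl group and O5, with a formal plus charge on N6 and a formal minus charge on O5. N6 is double-bonded to C2, which carries one hydrogen and a phenyl ring with a fluorine ortho to C2. The alkyne has a cyclopropyl ring on C1 and a hydrogen on C9. On the right, C2-C9 and O5-C1 are new bonds, and N6, O5, C1, C9 and C2 make up a ring of five atoms. C2-N6 drops to a single bond, and C1 and C9 are joined by a double bond in the product.

As drawn, from left to right, this step is a 1,3-dipolar cycloaddition of a nitrone to an alkyne.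

How high is the barrier of this step? And what becomes of that number when we vary the kind of energy, or the method at fixed geometries?

Our convention comes now: energies are given in electronic energy at ωB97M-V/def2-TZVP//B3LYP-D3(BJ)/def2-SVP in the gas phase and a barrier is counted from the separated molecules, unless something else is named. For the saddle point of this step, the calculation gives a barrier of 14.9 kcal/mol above the separated molecules, in electronic energy at ωB97M-V/def2-TZVP//B3LYP-D3(BJ)/def2-SVP in the gas phase. With the zero-point term included, we write down a barrier of 15.5 kcal/mol above the separated molecules, in electronic energy with zero-point energy at ωB97M-V/def2-TZVP//B3LYP-D3(BJ)/def2-SVP in the gas phase. Enthalpy is next, and here we have a barrier of 15.2 kcal/mol above the separated molecules, in enthalpy at ωB97M-V/def2-TZVP//B3LYP-D3(BJ)/def2-SVP in the gas phase.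

The free energy of activation is the free-energy difference between the saddle point and the separated reactants in a chosen standard state, the quantity that enters the rate expression of transition state theory.

Our board now holds a barrier of 27.6 kcal/mol above the separated molecules, in free energy (harmonic, 1 atm) at ωB97M-V/def2-TZVP//B3LYP-D3(BJ)/def2-SVP in the gas phase. The standard state is the next thing to vary, and that brings us to a barrier of 25.8 kcal/mol above the separated molecules, in free energy (harmonic, 1 M) at ωB97M-V/def2-TZVP//B3LYP-D3(BJ)/def2-SVP in the gas phase. Treating the low modes separately, we arrive at a barrier of 28.9 kcal/mol above the separated molecules, in free energy (low modes after Grimme, 1 atm) at ωB97M-V/def2-TZVP//B3LYP-D3(BJ)/def2-SVP in the gas phase. Changing the standard state again, we reach a barrier of 27.0 kcal/mol above the separated molecules, in free energy (low modes after Grimme, 1 M) at ωB97M-V/def2-TZVP//B3LYP-D3(BJ)/def2-SVP in the gas phase.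

Now the shifts themselves, taken with the method of the geometries. At B3LYP-D3(BJ)/def2-SVP in the gas phase, free energy (harmonic, 1 atm) in place of electronic energy raises the barrier, counted from the separated molecules, by 12.7 kcal/mol. Likewise, at B3LYP-D3(BJ)/def2-SVP in the gas phase, free energy (low modes after Grimme, 1 atm) in place of electronic energy raises the barrier, counted from the separated molecules, by 14.0 kcal/mol.

Next we hold the geometries still and change the method. One set of structures, the saddle point and the minima on both sides as optimised at B3LYP-D3(BJ)/def2-SVP, gives a barrier in electronic energy above the separated molecules in the gas phase of 11.1 kcal/mol at B3LYP-D3(BJ)/def2-SVP, 10.3 kcal/mol at B3LYP-D3(BJ)/6-31G(d), 9.8 kcal/mol at PBE0-D3(BJ)/def2-SVP and 14.9 kcal/mol at ωB97M-V/def2-TZVP. Two shifts go up beside these values. Set against B3LYP-D3(BJ)/def2-SVP, B3LYP-D3(BJ)/6-31G(d)//B3LYP-D3(BJ)/def2-SVP moves the barrier, counted from the separated molecules, by 0.8 kcal/mol: the two values count as about the same; both barriers are in electronic energy in the gas phase. Set against B3LYP-D3(BJ)/def2-SVP, PBE0-D3(BJ)/def2-SVP//B3LYP-D3(BJ)/def2-SVP lowers the barrier, counted from the separated molecules, by 1.3 kcal/mol; both barriers are in electronic energy in the gas phase.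

Where does the step lead? The path ends at the ring of `CN1OC(C2CC2)=C[C@@H]1c1ccccc1F`. The step shows a -35.1 kcal/mol reaction energy between the minima at the two ends of the path, in electronic energy at B3LYP-D3(BJ)/def2-SVP in the gas phase. It also shows a -41.1 kcal/mol reaction energy between the minima at the two ends of the path, in electronic energy at ωB97M-V/def2-TZVP//B3LYP-D3(BJ)/def2-SVP in the gas phase.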